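Five atoms make up the ring in which the bonds change at the transition state of `CC[N:3]=[N+:5]=[N-:6].CS(=O)(=O)/[CH:7]=[CH:2]/C>>CC[N:3]1[N:5]=[N:6][C@H:7](S(C)(=O)=O)[C@H:2]1C`: N3, N5, N6, C7 and C2. N3 is the azide nitrogen that carries the ethyl group, and N6 is the terminal nitrogen of the azide. On the alkene, C7 carries the methylsulfonyl group and C2 carries the methyl group. Two bonds form: N3-C2 and N6-C7. C2-C7 drops to a single bond, and N3-N5 drops to a single bond as well. The step drawn here, read from left to right, is a 1,3-dipolar cycloaddition of an azide to an alkene. How high is the barrier of this step? What happens to that number when the kind of energy changes? From which starting point is it counted?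

What follows is electronic energy at ωB97M-V/def2-TZVP on geometries from B3LYP-D3(BJ)/def2-SVP in the gas phase, with each barrier counted from the separated molecules, wherever nothing else is named. The calculation assigns the saddle point a 15.3 kcal/mol barrier in electronic energy above the separated molecules at ωB97M-V/def2-TZVP//B3LYP-D3(BJ)/def2-SVP in the gas phase. The first change of kind brings in the zero-point energy, and the step then has a 16.6 kcal/mol barrier in electronic energy with zero-point energy above the separated molecules at ωB97M-V/def2-TZVP//B3LYP-D3(BJ)/def2-SVP in the gas phase. Enthalpy comes next, with a 15.9 kcal/mol barrier in enthalpy above the separated molecules at ωB97M-V/def2-TZVP//B3LYP-D3(BJ)/def2-SVP in the gas phase. The harmonic treatment of free energy yields a 29.9 kcal/mol barrier in free energy (harmonic, 1 atm) above the separated molecules at ωB97M-V/def2-TZVP//B3LYP-D3(BJ)/def2-SVP in the gas phase.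

The treatment of low modes after Grimme gives each vibration an entropy between that of a harmonic oscillator and that of a free rotor, closer to the rotor the softer the vibration, while zero-point energy and enthalpy stay harmonic. With this treatment the step has a 30.4 kcal/mol barrier in free energy (low modes after Grimme, 1 atm) above the separated molecules at ωB97M-V/def2-TZVP//B3LYP-D3(BJ)/def2-SVP in the gas phase. A change of standard state yields a 28.0 kcal/mol barrier in free energy (harmonic, 1 M) above the separated molecules at ωB97M-V/def2-TZVP//B3LYP-D3(BJ)/def2-SVP in the gas phase. The same change in the Grimme treatment yields a 28.5 kcal/mol barrier in free energy (low modes after Grimme, 1 M) above the separated molecules at ωB97M-V/def2-TZVP//B3LYP-D3(BJ)/def2-SVP in the gas phase.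

The starting point is the remaining question. A second count gives the saddle point a 20.9 kcal/mol barrier in electronic energy above the complex of the two partners at ωB97M-V/def2-TZVP//B3LYP-D3(BJ)/def2-SVP in the gas phase. The free energy on the same zero comes to a 22.8 kcal/mol barrier in free energy (low modes after Grimme, 1 atm) above the complex of the two partners at ωB97M-V/def2-TZVP//B3LYP-D3(BJ)/def2-SVP in the gas phase. The distance between the two starting points can also be stated directly. Counted from the complex of the two partners the barrier in electronic energy at B3LYP-D3(BJ)/def2-SVP in the gas phase is 9.5 kcal/mol higher than counted from the separated molecules. The depth of the complex is no sharp number here: in a double-zeta basis close partners borrow each other's basis functions, and that lowers both the complex and the transition state by a few kcal/mol against the separated molecules.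

Where does the step lead? The product is `CC[N:3]1[N:5]=[N:6][C@H:7](S(C)(=O)=O)[C@H:2]1C`, in which N3, N5, N6, C7 and C2 form a ring of five atoms. The step has a -23.7 kcal/mol reaction energy in electronic energy between the minima at the two ends of the path at B3LYP-D3(BJ)/def2-SVP in the gas phase. The step has a -27.1 kcal/mol reaction energy in electronic energy between the minima at the two ends of the path at ωB97M-V/def2-TZVP//B3LYP-D3(BJ)/def2-SVP in the gas phase.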